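Groups around the reacting atoms, read off the drawing: `C[Si](C)(C)C[C@@H:5]1[CH:9]=[CH:8][CH2:2][S:4]1(=O)=O>>C[Si](C)(C)C/[CH:5]=[CH:9]\[CH:8]=[CH2:2].O=[S:4]=O`. As drawn, from left to right, this step is a cheletropic loss of sulfur dioxide from a 3-sulfolene to a diene.

Five atoms make the ring of the reactant, `C[Si](C)(C)C[C@@H:5]1[CH:9]=[CH:8][CH2:2][S:4]1(=O)=O`: S4, C2, C8, C9 and C5, in that order around. S4 carries two oxygens, both doubly bonded as drawn, and has C2 and C5 as its carbon neighbours. These two carbons differ. C2 is a plain methylene, with two hydrogens and no substituent. C5 holds one hydrogen and a trimethylsilylmethyl group, and it is the one stereocentre of the molecule. Note for later: silicon is not on C5 itself. A methylene stands between them, and three methyl groups complete the silicon. The ring's carbon-carbon double bond is C9-C8, with one hydrogen on each of its carbons; C9 is bonded to C5, and C8 is bonded to C2.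

Now the bonds. C5-S4 breaks and C2-S4 breaks, and these are the two bonds lost. No bond forms between atoms that were apart in the reactant. C5-C9 rises to a double bond, C8-C2 rises to a double bond, and C9-C8 drops to a single bond. The new diene, `C[Si](C)(C)C/[CH:5]=[CH:9]\[CH:8]=[CH2:2]`, has C2 as a terminal methylene. C5 now bears its hydrogen and the trimethylsilylmethyl group, with that group and C8 drawn cis on C5-C9, and C5 is no longer a stereocentre. S4 keeps its two oxygens in `O=S=O`.

Both barriers count from the reactant at its lowest located minimum, at B3LYP-D3(BJ)/def2-SVP in the gas phase, with geometries and harmonic frequencies of that level; in this class one molecule passes through the saddle point. Added here is the change in zero-point energy, the energy that a molecule's vibrations keep even at absolute zero. In electronic energy 24.4 kcal/mol, with zero-point energy 22.1 kcal/mol: this reaction's correction comes to -2.3 kcal/mol. Over 488 counted reactions of the class: a median of -2.0 kcal/mol, -2.2 kcal/mol to -1.7 kcal/mol for four in five. Taking 2.0 kcal/mol off the electronic barrier of each of these reactions gave the one with zero-point energy to within 0.3 kcal/mol in at least four cases in five: the margin to keep. What the median correction gives here, 22.4 kcal/mol, misses the computed 22.1 kcal/mol by 0.3 kcal/mol: inside the margin. With the geometries unchanged, a better level, ωB97M-V/def2-TZVP, gives this step an electronic barrier of 36.6 kcal/mol.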